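Student: The same nitrile oxide and the same cyclopropene can join in two orientations; which of the two comes to which barrier, and how far apart are they?

Tutor: Start with what is drawn. The dipole is `C[Si](C)(C)[C:6]#[N+:5][O-:2]`: C6 carries a trimethylsilyl group and is joined to N5, which bears the positive formal charge, and O2 at the other end bears the negative one. The partner is `C[C:1]1=[CH:4]C1`, a three-membered ring whose double bond runs between C1 and C4. C1 carries a methyl group and C4 carries a hydrogen.

The fork lies in which end of the dipole meets which alkene carbon. On the methyl-bearing carbon at oxygen path the new bonds are C6-C4 and O2-C1, and the product is `C[C@:1]12C[C@H:4]1[C:6]([Si](C)(C)C)=[N:5][O:2]2`. On the methyl-bearing carbon at carbon path the new bonds are C6-C1 and O2-C4, and the product is `C[C@]12C[C@H]1ON=C2[Si](C)(C)C`. In each case the reacting atoms close a ring of five atoms, and the cyclopropane stays fused to it.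

What would one say from the structures alone? The forecaster reasoned that the methyl group would act as a donor and push the occupied pi orbital of the alkene toward the carbon that bears hydrogen. It reasoned that the empty orbital of the dipole should have its larger lobe on the silyl-bearing carbon, so that these two carbons should pair up. The forecaster argued that the large silyl group would also find more room at the hydrogen-bearing carbon, while the small oxygen end should tolerate the substituted one. The forecaster expected that the path putting the methyl-bearing carbon at oxygen would have the lower barrier, by a clear margin.

Before any energy, the convention: the level is ωB97M-V/def2-TZVP//B3LYP-D3(BJ)/def2-SVP in the gas phase and the energies are given in electronic energy, unless something else is named; a barrier is counted from the separated molecules. On the order of the two barriers, the blind forecast that the methyl-bearing carbon at oxygen path would have the lower barrier holds: the barrier in electronic energy above the separated molecules at ωB97M-V/def2-TZVP//B3LYP-D3(BJ)/def2-SVP in the gas phase on the methyl-bearing carbon at oxygen path, 14.6 kcal/mol, is lower than that on the methyl-bearing carbon at carbon path, 17.1 kcal/mol. As the calculation has it, the barrier in electronic energy above the separated molecules at ωB97M-V/def2-TZVP//B3LYP-D3(BJ)/def2-SVP in the gas phase of the methyl-bearing carbon at oxygen path lies 2.5 kcal/mol below that of the methyl-bearing carbon at carbon path. The blind forecast of 3.0 kcal/mol for the gap by which the methyl-bearing carbon at oxygen path would lie below the other, both barriers taken in electronic energy above the separated molecules at ωB97M-V/def2-TZVP//B3LYP-D3(BJ)/def2-SVP in the gas phase, came out 0.5 kcal/mol too large, which counts as a hit. Among the orientations studied, the methyl-bearing carbon at oxygen path is favoured over the methyl-bearing carbon at carbon path, of the paths computed.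

Now look at the two saddle points themselves. A word on the yardstick: the bond orders are of Wiberg's kind, in the IAO basis, at B3LYP-D3(BJ)/def2-SVP. As to position along the path, the transition state is early in both paths. For the oxygen-at-methyl orientation, C6-C4 has made 28% of its change in bond order at the transition state of the methyl-bearing carbon at oxygen path, and O2-C1 has made 20% of its change in bond order. In the other orientation, C6-C1 has made 28% of its change in bond order at the transition state of the methyl-bearing carbon at carbon path, and O2-C4 has made 23% of its change in bond order. Averaged over the forming bonds, the mean share of their change in bond order that the two forming bonds have made at the transition state of the methyl-bearing carbon at carbon path, 25%, and that at the transition state of the methyl-bearing carbon at oxygen path, 24%, are about the same. How evenly do the changing bonds move? Here the synchronicity at the transition state of the methyl-bearing carbon at oxygen path, 0.85, is smaller than that at the transition state of the methyl-bearing carbon at carbon path, 0.91. The product sides can be set next to each other as well: the reaction energy in electronic energy between the separate, relaxed molecules of the two sides at ωB97M-V/def2-TZVP//B3LYP-D3(BJ)/def2-SVP in the gas phase on the methyl-bearing carbon at oxygen path, -59.4 kcal/mol, is lower than that on the methyl-bearing carbon at carbon path, -57.3 kcal/mol. Finally, with the energies taken at the level of the geometries, the barrier in electronic energy above the separated molecules at B3LYP-D3(BJ)/def2-SVP in the gas phase on the methyl-bearing carbon at carbon path, 12.5 kcal/mol, is higher than that on the methyl-bearing carbon at oxygen path, 10.3 kcal/mol.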